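Bonds to make and break, straight off the drawing `CC/[N:1]=[N+:5](\C)[N-:7]C(C)=O.Br[C:8]#[CH:4]>>CC[N:1]1[N:5](C)[N:7](C(C)=O)[CH:4]=[C:8]1Br`: N1-C8 and N7-C4 are new, and no bond between two atoms is lost entirely.

As drawn, from left to right, this step is a 1,3-dipolar cycloaddition of an azimine to an alkyne.

The azimine is an open chain of three nitrogens, N1, N5 and N7. N1 carries an ethyl group and is double-bonded to N5. N5 carries a methyl group and the formal plus charge. N7 carries an acetyl group and the formal minus charge, and it has a single bond to N5. The alkyne has just two carbons, with bromine on C8 and hydrogen on C4. The right side is one molecule, a five-membered ring of three nitrogens and two carbons, running N1, N5, N7, C4, C8. N1-N5 drops to a single bond. C8-C4, triple on the left, is a double bond on the right. New neighbours: the ethyl-bearing N1 is bonded to the bromine-bearing C8, and the acetyl-bearing N7 to the hydrogen-bearing C4. Formal charges are gone from the product, with N5 and N7 both neutral as drawn.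

A reaction energy is the difference between the separate, relaxed molecules of the two sides; the geometries come from B3LYP-D3(BJ)/def2-SVP and stay the same at both levels; the comparison is of electronic energies in the gas phase.

This step's reaction energy is -67.1 kcal/mol at M06-2X/def2-TZVP and -70.0 kcal/mol at ωB97M-V/def2-TZVP: the reaction energy shifts by -2.9 kcal/mol.

For this class (413 counted steps), shifts run from -3.7 kcal/mol to -1.8 kcal/mol in eight cases of ten, with a median of -2.8 kcal/mol; among those counted, this step lies inside that span.

For a further step in this class, its reaction energy at M06-2X/def2-TZVP less 2.8 kcal/mol stands for the one at ωB97M-V/def2-TZVP, with a margin of 1.0 kcal/mol, as far as that span reaches from the median; that margin is on the change of level alone.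

This step by the rule: -67.1 kcal/mol less 2.8 kcal/mol comes to -69.9 kcal/mol; the calculation at ωB97M-V/def2-TZVP has -70.0 kcal/mol; the two values lie 0.1 kcal/mol apart, inside the margin.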